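`CC(=O)[CH:8]=[N+:9]=[N-:3].FC(F)[C:6]#[CH:2]`

The ring of five atoms in which the bonds change runs C8, N9, N3, C6, C2 and back to C8 in the reaction `CC(=O)[CH:8]=[N+:9]=[N-:3].FC(F)[C:6]#[CH:2]>>CC(=O)[C@H:8]1[N:9]=[N:3][C:6](C(F)F)=[CH:2]1`. One molecule is a diazo compound, diazoacetone: the diazo carbon C8 carries one hydrogen and an acetyl group and is double-bonded to N9, which bears a formal positive charge, and N9 is double-bonded to the terminal nitrogen N3, which bears a formal negative charge. The other molecule is a terminal alkyne, whose triple bond C2-C6 has a hydrogen on C2 and a difluoromethyl group on C6. At the transition state the carbonyl group on C8 is s-trans, with its oxygen on the side of its bond to C8 away from the double bond C8-N9. Two bonds form between the molecules: C8-C2 and N3-C6 are the new bonds. C8-N9 drops to a single bond, and C2-C6 drops to a double bond. The new five-membered ring carries no formal charge on N9 or N3, and C8, now a stereocentre, bears four single bonds.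

Of this reaction's class 48 reactions are computed by us and summarised on a card (the numbers of one class's reactions, counted together); each is, as drawn, a 1,3-dipolar cycloaddition of a diazo compound to an alkyne; these reactions all pair a diazo compound with a terminal alkyne; for each the path counted is the one that bonds the substituted carbon of the alkyne to the nitrogen end of the dipole. From one of the card's reactions to the next the group on the diazo carbon and the group on the triple bond change; nothing else that is drawn differs among them. The level is ωB97M-V/def2-TZVP//B3LYP-D3(BJ)/def2-SVP in the gas phase, the energies are electronic, and a barrier counts from the separated molecules. Half of the card's barriers lie under 15.1 kcal/mol, half over it; the middle eight tenths reach from 11.1 kcal/mol to 18.4 kcal/mol. Estimating each member by the median of all the others gives a mean absolute error of 2.2 kcal/mol, and 44% of the members come out within two kcal/mol. Without this reaction in the count the card's median, its estimate, is 15.2 kcal/mol. Computed, this reaction's barrier comes to 15.1 kcal/mol. Of the card's barriers eight in ten fill a range, and this one lies inside it. At 0.1 kcal/mol too high, the estimate's miss is smaller than the card's mean error of 2.2 kcal/mol. At the saddle point, the card has C8-C2 between 2.15 Å and 2.25 Å in eight of ten reactions and estimates 2.21 Å; calculated: 2.18 Å; the card has N3-C6 between 2.30 Å and 2.54 Å in eight of ten reactions and estimates 2.39 Å; calculated: 2.29 Å.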